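`Fc1ccccc1[C:1]#[N+:7][S-:8].CO[C:9]#[C:2]C`

You have two structures in front of you, and one thing separates them: the group on C1. In one member that group is 2-fluorophenyl, as in `Fc1ccccc1[C:1]#[N+:7][S-:8]`; in the other it is pentafluorophenyl, as in `Fc1c(F)c(F)c([C:1]#[N+:7][S-:8])c(F)c1F`. The partner, `C[C:2]#[C:9]OC`, stays the same in both. How close is the change to the reacting atoms? It sits directly on one of them. C1 carries the group, and C1 is also the atom that gains a new bond to C9. The other new bond, S8-C2, forms at the opposite end of the chain C1, N7, S8.

That leaves you with a few open questions. What happens to the barrier? What happens to each new bond at the transition state? Where does the step end?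

Begin with the barrier, and with the convention for every energy here: barriers are counted from the separated molecules; unless something else is named they are given in electronic energy, in the gas phase, at ωB97M-V/def2-TZVP//B3LYP-D3(BJ)/def2-SVP. In the calculation, from the 2-fluorophenyl member to the pentafluorophenyl member the barrier in electronic energy above the separated molecules at ωB97M-V/def2-TZVP//B3LYP-D3(BJ)/def2-SVP in the gas phase goes down by 2.4 kcal/mol, from 13.4 kcal/mol to 11.0 kcal/mol.

Now look inside each transition state, with one more convention in hand: the charges are IAO charges and the bond orders are of Wiberg's kind, in the IAO basis, at B3LYP-D3(BJ)/def2-SVP. Where on the path does it stand? The transition state is early in both members. Start with C1-C9, the bond on the very atom that carries the group. The optimised structures show C1-C9 measuring 2.29 Å at the transition state of the 2-fluorophenyl member, beside C1-C9 measuring 2.26 Å at the transition state of the pentafluorophenyl member. And the bond at the other end? S8-C2 at the transition state of the pentafluorophenyl member, 2.85 Å, is longer than that bond at the transition state of the 2-fluorophenyl member, 2.79 Å. How evenly do the two bonds change in the 2-fluorophenyl member? At the transition state of the 2-fluorophenyl member, C1-C9 and S8-C2 are about equally far along.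

What about the charges on the reacting atoms? The two members are about the same in the charge on C1, the charge on S8, the charge on C9 and the charge on C2, all at the transition state.

Where does each step end? Both end in a ring closed through C1, N7, S8, C2 and C9, and the calculation gives this comparison: the reaction energy in electronic energy between the separate, relaxed molecules of the two sides at ωB97M-V/def2-TZVP//B3LYP-D3(BJ)/def2-SVP in the gas phase for the pentafluorophenyl member, -93.8 kcal/mol, is lower than that for the 2-fluorophenyl member, -90.2 kcal/mol.

You can now set a second pair of barriers beside the first: the barrier in electronic energy above the separated molecules at B3LYP-D3(BJ)/def2-SVP in the gas phase for the pentafluorophenyl member, 7.5 kcal/mol, is lower than that for the 2-fluorophenyl member, 9.6 kcal/mol.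

And the S8-C2 distance at the transition state, does it go along with the barrier in this pair?

In this pair the lower barrier in electronic energy above the separated molecules at ωB97M-V/def2-TZVP//B3LYP-D3(BJ)/def2-SVP in the gas phase goes with the longer S8-C2 distance at the transition state.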